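The forecaster could see the structures and the bonds that change, and it could see no number of the calculation. The step as drawn is `C1CN(CCN1[c:3]1ccc([cH:4][cH:8]1)N)c1ccc(cc1)OC[C@@H]1CO[C@](O1)(c1c(cc(cc1)Cl)Cl)C.[CH3:7]>>C1CN(c2ccc(cc2)OC[C@@H]2CO[C@](c3ccc(cc3Cl)Cl)(C)O2)CCN1[C:3]1[C@@H:8]([CH:4]=C(N)C=C1)[CH3:7]`. One bond forms, C8-C7, between the methyl radical and a ring carbon of the substrate. C8 is bonded to C3, which carries a piperazine nitrogen, and to C4, whose other ring neighbour carries the amino group.

What happens here is an attack of a small carbon radical on a ring carbon of a six-membered aromatic ring.

The forecaster reasoned that a new carbon-carbon sigma bond should make the step exothermic. It argued that the loss of the intact aromatic ring should leave a barrier in place. The forecaster judged the methyl radical to be close to neutral in polarity, so an electron-rich ring should gain no strong polar acceleration. The forecaster thought the nitrogen on C3 should stabilise the adduct by donating its lone pair into the developing radical. It expected little direct help from the amino group. That stabilisation, the polarisability of the large molecule and long-range dispersion attraction were expected to bring the barrier slightly below that of plain benzene. The forecaster assumed an early transition state, with the ring only slightly distorted and C8 only beginning to pyramidalise. It expected C8-C7 to be stretched somewhat beyond the typical value for additions of this type.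

The measure is gas-phase electronic energy, from the separated molecules. OrbMol v2 (a neural network potential) gave geometries and energies.

The energy of the whole step comes first, with a reaction energy that comes to -15.4 kcal/mol between the isolated, relaxed molecules of both sides. The addition has an 8.4 kcal/mol barrier. The blind forecast of 6.5 kcal/mol for the barrier ended up 1.9 kcal/mol too low. One starting conformer stands behind the barrier.

The two ring bonds at C8 come next, with a C3-C8 separation of 1.40 Å at the reactant end of the path and C8-C4 at 1.38 Å at the reactant end. The same two bonds show a C3-C8 separation of 1.42 Å in the transition state and C8-C4 at 1.42 Å in the transition state. The third picture of the pair has C3-C8 at 1.51 Å at the product end of the path and C8-C4 at 1.50 Å at the path's product end.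

The new bond itself appears with C8-C7 at 1.55 Å in the path's last minimum. The computed saddle structure has C8-C7 measuring 2.16 Å at the saddle. The forecast of 2.29 Å for C8-C7 was 0.13 Å too long. The potential was fitted to ωB97M-V in def2-TZVPD. A fit to DFT on like steps raised the energy of the separated reactants by four tenths of a kcal/mol.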